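As drawn, the reaction is `Fc1ccc([C:7]#[N+:2][O-:8])cc1.C[C:3]#[C:1]C>>C[c:3]1[c:7](-c2ccc(F)cc2)[n:2][o:8][c:1]1C`. On the nitrile oxide, C7 is bonded to N2 and carries a para-fluorophenyl ring, with the fluorine at the far end of that ring. N2 bears the formal positive charge, and its neighbour O8 bears the formal negative one. On the other partner, C3 and C1 are the two carbons of the triple bond, and each carries one methyl group. The alkyne is symmetric as drawn. As drawn, from left to right, this step is a 1,3-dipolar cycloaddition of a nitrile oxide to an alkyne. Two bonds form, C7-C3 and O8-C1. The product has a ring of five atoms, with the aryl group on C7 and the methyl groups on C3 and C1.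

From these structures the forecaster reasoned that the aryl group would stabilise the nitrile oxide by conjugation and that this would slightly raise the barrier. It judged that the fluorine would be too remote to change much. The two methyl groups were expected to add to the barrier as well. The forecaster expected a strongly negative reaction energy, since two pi bonds would be traded for two sigma bonds and the new ring would gain stabilisation. It mistakenly took the conjugation at C7 to be lost, though the aryl group stays conjugated with the new ring, and reasoned that such a loss would reduce that release slightly.

Any figure for the barrier needs a convention: unless something else is named, barriers are counted from the separated molecules and given in electronic energy, in the gas phase, at ωB97M-V/def2-TZVP//B3LYP-D3(BJ)/def2-SVP. On that footing the saddle point stands at a barrier of 16.8 kcal/mol above the separated molecules, in electronic energy at ωB97M-V/def2-TZVP//B3LYP-D3(BJ)/def2-SVP in the gas phase. The blind forecast of 14.0 kcal/mol for the barrier in electronic energy above the separated molecules at ωB97M-V/def2-TZVP//B3LYP-D3(BJ)/def2-SVP in the gas phase proved 2.8 kcal/mol too low.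

The separated molecules are one starting point for the count. The two partners also form a complex, and this minimum at the reactant end of the path is a second starting point. From it the same saddle point has a barrier of 22.0 kcal/mol above the complex of the two partners, in electronic energy at ωB97M-V/def2-TZVP//B3LYP-D3(BJ)/def2-SVP in the gas phase. The distance between the two zeros can be stated for another method as well. Counted from the complex of the two partners the barrier in electronic energy at B3LYP-D3(BJ)/def2-SVP in the gas phase is 6.9 kcal/mol higher than counted from the separated molecules. Keep basis-set superposition in mind: with a double-zeta basis, partners that sit close use each other's basis functions, so the complex and the saddle point both come out a few kcal/mol too low relative to the separated molecules.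

The geometries can stay as they are while the method that supplies the energy changes. On the geometries optimised at B3LYP-D3(BJ)/def2-SVP, the saddle point's and those of the minima on both sides, the barrier in electronic energy above the separated molecules in the gas phase comes to 13.2 kcal/mol at B3LYP-D3(BJ)/def2-SVP, 18.6 kcal/mol at B3LYP/6-31G(d), 15.6 kcal/mol at B3LYP-D3(BJ)/def2-TZVP, 17.5 kcal/mol at ωB97X-D/6-311+G(d,p) and 16.8 kcal/mol at ωB97M-V/def2-TZVP. Three of these figures can also be read as shifts. To begin with, set against B3LYP-D3(BJ)/def2-SVP, B3LYP/6-31G(d)//B3LYP-D3(BJ)/def2-SVP raises the barrier, counted from the separated molecules, by 5.4 kcal/mol; both barriers are in electronic energy in the gas phase. Next, set against B3LYP-D3(BJ)/def2-SVP, B3LYP-D3(BJ)/def2-TZVP//B3LYP-D3(BJ)/def2-SVP raises the barrier, counted from the separated molecules, by 2.4 kcal/mol; both barriers are in electronic energy in the gas phase. Then, set against B3LYP-D3(BJ)/def2-SVP, ωB97X-D/6-311+G(d,p)//B3LYP-D3(BJ)/def2-SVP raises the barrier, counted from the separated molecules, by 4.3 kcal/mol; both barriers are in electronic energy in the gas phase.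

Where the step leads is the remaining question. The path closes with a reaction energy that comes to -77.5 kcal/mol between the minima at the two ends of the path, in electronic energy at ωB97M-V/def2-TZVP//B3LYP-D3(BJ)/def2-SVP in the gas phase. The geometry's method has a reaction energy that comes to -71.4 kcal/mol between the minima at the two ends of the path, in electronic energy at B3LYP-D3(BJ)/def2-SVP in the gas phase. The step as a whole comes to a reaction energy that comes to -82.7 kcal/mol between the separate, relaxed molecules of the two sides, in electronic energy at ωB97M-V/def2-TZVP//B3LYP-D3(BJ)/def2-SVP in the gas phase. On the energy of the whole step, the blind forecast of -68.0 kcal/mol for the reaction energy in electronic energy between the separate, relaxed molecules of the two sides at ωB97M-V/def2-TZVP//B3LYP-D3(BJ)/def2-SVP in the gas phase proved 14.7 kcal/mol too high.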